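Look at the drawing first. `N#C[C@H:6]1[C:7](=O)[CH:4]=[C:3]1C1CC1` is a four-membered ring with C3, C4, C7 and C6 in it. C7 is the ketone carbon. C6, next to it, carries the cyano group and one hydrogen. C3 carries the cyclopropyl group, and C4, joined to C3 by the ring double bond, carries a hydrogen. The second path starts from `N#C[C@@H:6]1[C:7](=O)[CH:4]=[C:3]1C1CC1`, the same ring drawn with the opposite handedness at C6. The two drawings are mirror images, and either enantiomer can take either path.

Both paths change the same bonds. C7-C6 breaks, C3-C6 rises to a double bond, C7-C4 rises to a double bond, and C4-C3 drops to a single bond. The ring opens to a ketene on a short chain: `N#C[C@H:6]1[C:7](=O)[CH:4]=[C:3]1C1CC1>>N#C/[CH:6]=[C:3](/C1CC1)[CH:4]=[C:7]=O` on one path and `N#C[C@@H:6]1[C:7](=O)[CH:4]=[C:3]1C1CC1>>N#C/[CH:6]=[C:3](\C1CC1)[CH:4]=[C:7]=O` on the other. Each path takes its name from the new C3-C6 double bond. In the Z-alkene product, `N#C/[CH:6]=[C:3](\[CH:4]=[C:7]=O)C1CC1`, the cyano group sits on the same side of that bond as C4. In the E-alkene product, `N#C/[CH:6]=[C:3](/[CH:4]=[C:7]=O)C1CC1`, it sits on the same side as the cyclopropyl group. The choice lies in the way the cyano group on C6 swings as the ring opens.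

The forecaster reasoned that the Z-alkene path would swing the cyano group inward, toward the forming ketene. The forecaster thought that a thin, linear group would sit in that inward position with ease. The forecaster argued that the low-lying pi acceptor orbital of the cyano group would mix with the breaking bond and favour the inward swing. It reasoned that the carbonyl on C7 would polarize the breaking bond and strengthen this effect. The forecaster judged that this electronic gain would outweigh the penalty of the inward position. The forecaster expected that the Z-alkene path would have the lower barrier, and it guessed a size for the gap.

What follows is electronic energy at ωB97M-V/def2-TZVP on geometries from B3LYP-D3(BJ)/def2-SVP in the gas phase wherever nothing else is named, with each barrier counted from the reactant at its lowest located minimum. The blind forecast that the Z-alkene path would have the lower barrier does not hold: the barrier in electronic energy above the reactant at its lowest located minimum at ωB97M-V/def2-TZVP//B3LYP-D3(BJ)/def2-SVP in the gas phase on the E-alkene path, 20.4 kcal/mol, is lower than that on the Z-alkene path, 23.7 kcal/mol. On the size of the gap, the blind forecast of 2.0 kcal/mol for the gap by which the Z-alkene path would lie below the other, both barriers taken in electronic energy above the reactant at its lowest located minimum at ωB97M-V/def2-TZVP//B3LYP-D3(BJ)/def2-SVP in the gas phase, came out 5.3 kcal/mol too large.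

Next come the two transition states. Bond orders are Wiberg bond orders in the IAO basis, at B3LYP-D3(BJ)/def2-SVP. One optimised structure has C7-C6 at 2.15 Å at the Z-alkene transition state, and C7-C6 has made 60% of its change in bond order. The other has C7-C6 at 2.11 Å at the E-alkene transition state, and C7-C6 has made 56% of its change in bond order.

Now the two barriers side by side. The E-alkene path is favoured over the Z-alkene path, of the paths computed. In numbers, the barrier in electronic energy above the reactant at its lowest located minimum at ωB97M-V/def2-TZVP//B3LYP-D3(BJ)/def2-SVP in the gas phase of the Z-alkene path lies 3.3 kcal/mol above that of the E-alkene path.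

What separates the two saddle points? Start with the bond that breaks: C7-C6 at the Z-alkene transition state, 2.15 Å, is longer than that bond at the E-alkene transition state, 2.11 Å. On how far that bond has come, the share of its change in bond order that C7-C6 has made at the E-alkene transition state, 56%, and that at the Z-alkene transition state, 60%, are about the same. As for where each saddle point stands between reactant and product, the Z-alkene transition state is late, and the E-alkene transition state is central.

On the products, the reaction energy in electronic energy between the separate, relaxed molecules of the two sides at ωB97M-V/def2-TZVP//B3LYP-D3(BJ)/def2-SVP in the gas phase on the E-alkene path, -4.9 kcal/mol, is higher than that on the Z-alkene path, -6.2 kcal/mol. Repeating the barriers at a second level, the barrier in electronic energy above the reactant at its lowest located minimum at B3LYP-D3(BJ)/def2-SVP in the gas phase on the Z-alkene path, 20.8 kcal/mol, is higher than that on the E-alkene path, 16.7 kcal/mol.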